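`O=[C:9]1[CH:6]=[C:7](Oc2ccccc2)[C@H:1]1F>>O=[C:9]=[CH:6]/[C:7](Oc1ccccc1)=[CH:1]\F`

`O=[C:9]1[CH:6]=[C:7](c2ccncc2)[C@@H:1]1F>>O=[C:9]=[CH:6]/[C:7](c1ccncc1)=[CH:1]\F`

Each of the two reactions drawn here, read from left to right, is an electrocyclic ring opening of a cyclobutenone to a vinylketene.

Same in both: a four-membered carbon ring made of C9, C6, C7 and C1. C9 is the ketone carbon and carries the oxygen outside the ring. C6 has one hydrogen and is double-bonded to C7. C1 is the saturated ring carbon, with one hydrogen and one fluorine, and it closes the ring by its bond to C9.

Bond changes, same for both: C9-C1 breaks and the ring opens. No new bond joins atoms that were apart. C9-C6 rises to a double bond, C7-C1 rises to a double bond, and C6-C7 drops to a single bond.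

The one group that changes is the one on C7. In the phenoxy member, an oxygen links C7 to a benzene ring. In the 4-pyridyl member, C7 is bonded directly to a pyridine ring, through the ring carbon opposite the nitrogen. So the group sits on a reacting atom, next to C1, one end of the breaking bond. It stays on C7 throughout, and it is attached to neither C9 nor C1.

Each product is an open chain: a ketene end at C9 and C6, and a vinyl end at C1 that keeps its fluorine and hydrogen.

The two barriers have the same kind of zero: the reactant at its lowest located minimum; all barriers here are electronic energies in the gas phase; one set of geometries, from B3LYP-D3(BJ)/def2-SVP, serves both levels; at 1.0 kcal/mol or less a gap counts as too close to call.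

The barriers at B3LYP-D3(BJ)/def2-SVP are 31.9 kcal/mol for the phenoxy member and 33.8 kcal/mol for the 4-pyridyl member; the gap is 1.9 kcal/mol, and the lower barrier is the phenoxy member's.

At ωB97M-V/def2-TZVP, the phenoxy member has a barrier of 34.1 kcal/mol and the 4-pyridyl member one of 36.9 kcal/mol; the gap is 2.8 kcal/mol, and the lower barrier is the phenoxy member's.

The change from B3LYP-D3(BJ)/def2-SVP to ωB97M-V/def2-TZVP moves the phenoxy member's barrier by +2.2 kcal/mol and the 4-pyridyl member's by +3.1 kcal/mol; with its sign, as the 4-pyridyl member's barrier less the phenoxy member's, the gap reads +1.9 kcal/mol and then +2.8 kcal/mol: a move of 0.9 kcal/mol.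

Over 350 counted pairs, made of 307 reactions of this class, the median size of a barrier's move is 3.1 kcal/mol, that of a gap's move 0.5 kcal/mol; 0.9 kcal/mol or less is the move of eight gaps in ten; among the 237 pairs with a called gap at B3LYP-D3(BJ)/def2-SVP the order is the same at ωB97M-V/def2-TZVP for 192, the other way round for none and too close to call for 45; this pair is among those counted.

Turning to a further pair of the class, the gap at ωB97M-V/def2-TZVP is estimated as the gap at B3LYP-D3(BJ)/def2-SVP, plus or minus 0.9 kcal/mol in eight cases of ten; a barrier by itself moves by 3.1 kcal/mol in the median, at least twice as far as a gap (0.5 kcal/mol); these numbers leave aside how near either level comes to the truth.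

With 0.9 kcal/mol, the move of this pair's gap lies within the allowance of 0.9 kcal/mol; the phenoxy member has the lower barrier at B3LYP-D3(BJ)/def2-SVP and at ωB97M-V/def2-TZVP alike: the order holds.

How often such an estimate holds was counted on some computed cases of the class; for further cases it may hold less often.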